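`CCC[C-:10]([N+:6]#[C:7]C)[CH:2]=[C:4](C)[CH3:9]>>CCC[C:10](/[N:6]=[CH:7]/C)=[CH:2]/[C:4](C)=[CH2:9]`

`C[C:7]#[N+:6][C-:10](c1ccco1)[CH:2]=[C:4](C)[CH3:9]>>C/[CH:7]=[N:6]/[C:10](c1ccco1)=[CH:2]\[C:4](C)=[CH2:9]`

The two reactions shown share their class: either one, taken from left to right as drawn, is a [1,6] shift of hydrogen from a methyl group, cis to the dipole on the far carbon of the vinyl group, to the nitrile carbon of a C-vinyl nitrile ylide, giving a 2-azatriene.

Same in both the propyl member and the 2-furyl member: the chain C7, N6, C10, C2, C4, C9, with a methyl group on C7 and a methyl group on C4 besides C9. Left-hand side of each: a nitrile ylide, with C7 triple-bonded to N6, the formal plus charge on N6, the formal minus charge on C10, C2 double-bonded to C4, and C9 a methyl carbon holding H9. Right-hand side of each: a neutral product, with C7 holding the former H9 and double-bonded to N6, C10 double-bonded to C2, and C4 double-bonded to C9.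

Bond changes, the same for both members: H9-C7 forms and H9-C9 breaks. C9-C4 rises to a double bond, C2-C10 rises to a double bond, and C4-C2 drops to a single bond. The carbon-nitrogen triple bond of the left-hand side is a double bond on the right-hand side, and both formal charges are gone.

The one changed group stands on C10 on both sides: a propyl chain in the propyl member, a 2-furyl ring in the 2-furyl member. That puts it directly on an atom of a changing bond, C2-C10. Along the chain, N6 lies between C10 and C7, and C2 and C4 lie between C10 and C9.

Neither the kind of energy nor the medium changes: each number is an electronic reaction energy in the gas phase; for both members the reaction energy is taken between the reactant and the product, each at its lowest located minimum, right-hand side less left-hand side; the four numbers rest on the structures optimised at B3LYP-D3(BJ)/def2-SVP; reaction energies are ranked with their signs, the more negative being the lower, and not ranked at 1.0 kcal/mol or less apart.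

Taken at B3LYP-D3(BJ)/def2-SVP, the reaction energy is -21.8 kcal/mol in the propyl member's case and -20.5 kcal/mol in the 2-furyl member's, so that the propyl member lies 1.3 kcal/mol lower.

The propyl member's reaction energy at B3LYP-D3(BJ)/def2-TZVP amounts to -22.5 kcal/mol, the 2-furyl member's to -21.5 kcal/mol; neither is named as the lower, since 1.0 kcal/mol is too close to call.

The 2-furyl member's reaction energy less the propyl member's equals the energy of an exchange on paper, in which the 2-furyl member's reaction runs forwards and the propyl member's backwards.

The step from B3LYP-D3(BJ)/def2-SVP to B3LYP-D3(BJ)/def2-TZVP changes the reaction energy of the propyl member by -0.7 kcal/mol and that of the 2-furyl member by -1.0 kcal/mol: the difference goes from +1.3 kcal/mol to +1.0 kcal/mol, a change of 0.3 kcal/mol.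

Within the class (123 counted pairs from 113 reactions), 0.4 kcal/mol is the median size of a difference's change, 0.7 kcal/mol that of a reaction energy's shift; in eight pairs out of ten the change is 0.7 kcal/mol or less; a lower member can be named at B3LYP-D3(BJ)/def2-SVP in 88 pairs: at B3LYP-D3(BJ)/def2-TZVP the same member is lower in 77, the other in none, and the call is too close in 11; this pair is one of the pairs counted for the class.

In the case of one more pair from this class, carry the difference at B3LYP-D3(BJ)/def2-SVP over unchanged; eight times out of ten the difference at B3LYP-D3(BJ)/def2-TZVP lies within 0.7 kcal/mol of that; the lower member stays the lower in 77 of 88 pairs that can be ranked; one reaction energy alone shifts by 0.7 kcal/mol in the median, more than the 0.4 kcal/mol of a difference but short of double; the counts compare one setting with the other and give no verdict on either level.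

This pair's own difference changes by 0.3 kcal/mol between the two settings, within the rule's 0.7 kcal/mol; and a ranking is possible at B3LYP-D3(BJ)/def2-SVP (the propyl member lower) but not at B3LYP-D3(BJ)/def2-TZVP.

How often such an estimate holds was counted on some computed cases of the class; for further cases it may hold less often.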